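For the step `C[C:2]#[N+:7][CH2-:6].O=[N+]([O-])/[CH:4]=[CH:8]/C1CC1>>C[C:2]1=[N:7][CH2:6][C@@H:8](C2CC2)[C@@H:4]1[N+](=O)[O-]`, how high is the barrier, and how far does it differ from one calculation to the next?

The ylide `C[C:2]#[N+:7][CH2-:6]` has a methyl group on C2, and C2 stands in a triple bond to N7, which bears the formal positive charge. N7 is joined to C6, a methylene end with the formal negative charge. The chain C2, N7, C6 has a carbon at each end and the nitrogen in the middle. The nitroalkene `O=[N+]([O-])/[CH:4]=[CH:8]/C1CC1` has its nitro group on C4 and its cyclopropyl group on C8, and each of these two carbons carries one hydrogen. C4 and C8 are joined by the double bond of the alkene.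

The product `C[C:2]1=[N:7][CH2:6][C@@H:8](C2CC2)[C@@H:4]1[N+](=O)[O-]` shows how the ends pair up. C2, with its methyl group, is bonded to C4, with its nitro group, and C6, the methylene end, is bonded to C8, with its cyclopropyl group. Two bonds form in the same step, C2-C4 and C6-C8, and C2, N7, C6, C8 and C4 make up a five-membered ring of four carbons and one nitrogen. C4-C8 drops to a single bond. The carbon-nitrogen triple bond of the ylide appears in the product as a double bond between the same two atoms, and the formal charges on N7 and C6 are gone. The nitro group and the three-membered cyclopropyl ring come through with their own bonds as drawn. They stand as substituents on the new ring at C4 and C8, both of which are stereocentres in the product. C6 stays a methylene group, now inside the ring.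

Each number in a solvent rests on single points at the gas-phase geometries, in electronic energy at B3LYP-D3(BJ)/def2-SVP, and is set against the gas phase; the barrier is counted from the complex of the two partners; up to 0.5 kcal/mol counts as about the same. The calculation gives a barrier of 4.2 kcal/mol in the gas phase. For acetonitrile, the conductor-like model lowers the barrier by 1.3 kcal/mol; SMD lowers it by 0.4 kcal/mol: the second counts as about the same as in the gas phase. For toluene, the conductor-like model lowers the barrier by 0.7 kcal/mol; SMD lowers it by 0.1 kcal/mol: the second counts as about the same as in the gas phase. Of the two solvents in the conductor-like model, acetonitrile gives the lower barrier, by 0.6 kcal/mol. Charges are IAO charges. The labelled atoms are C2, N7 and C6 of the ylide and C4 and C8 of the nitroalkene: C2-C4 and C6-C8 form between them, and C4-C8 drops to a single bond. Signs aside, the labelled atoms bear 0.11 e more charge at the transition state than at the reactant end of the path. Of every 100 steps computed alike whose labelled atoms bear over 0.10 e more charge, signs aside, at the transition state, acetonitrile in the conductor-like model lowers the barrier in 64, leaves it about the same in 21 and raises it in 15: this step is one of the 64 with the lower barrier; in SMD acetonitrile leaves this step's barrier about the same.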